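Which bonds have to be made and which have to be broken in `CC(=O)[C:4]#[N+:3][S-:9].C[CH:1]=[O:2]>>CC(=O)[C:4]1=[N:3][S:9][C@@H:1](C)[O:2]1`?

The step drawn here, read from left to right, is a 1,3-dipolar cycloaddition of a nitrile sulfide to a carbonyl group.

Two bonds are new on the product side: C4-O2 and S9-C1. Between the reacting atoms, none is gone outright: C4-N3, drawn triple on the left, is drawn double on the right, and O2-C1 drops to a single bond.

What are the two molecules on the left? In the nitrile sulfide `CC(=O)[C:4]#[N+:3][S-:9]`, C4 is triply bonded to N3, which carries the positive formal charge and is bonded to S9, which carries the negative one. Its partner `C[CH:1]=[O:2]` is an aldehyde with a double bond between C1 and O2.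

What stands at the reacting atoms? C4 bears an acetyl group, and C1 bears a methyl group and a hydrogen.

What is the molecule on the right? The product `CC(=O)[C:4]1=[N:3][S:9][C@@H:1](C)[O:2]1` is a neutral five-membered ring, running C4, N3, S9, C1, O2 and back to C4. C1 is a stereocentre, drawn as a single enantiomer.

The energies are electronic, in the gas phase; only the level of the energy changes: the geometries are those of B3LYP-D3(BJ)/def2-SVP; reaction energies are differences between the separate, relaxed molecules of the two sides.

This step's reaction energy reads -34.8 kcal/mol at B3LYP-D3(BJ)/def2-SVP and -43.6 kcal/mol at ωB97M-V/def2-TZVP; that is a shift of -8.8 kcal/mol.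

For this class (63 counted steps), the shift has its median at -8.3 kcal/mol; -10.0 kcal/mol to -6.9 kcal/mol holds eight of ten; among those counted, this step lies inside that span.

With a further step of this class in hand, the estimate of the reaction energy at ωB97M-V/def2-TZVP is the value at B3LYP-D3(BJ)/def2-SVP less 8.3 kcal/mol, usually to within 1.7 kcal/mol, that span's farthest reach from its median; what the margin covers is the shift's spread among the counted steps, not the error of either level.

Worked on this step, -34.8 kcal/mol less 8.3 kcal/mol makes -43.1 kcal/mol, against -43.6 kcal/mol at ωB97M-V/def2-TZVP; 0.5 kcal/mol apart, inside the margin.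

How often such an estimate holds was counted on some computed cases of the class; for further cases it may hold less often.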